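`C[C:4]1=[CH:7][C@@H:9](c2ccncc2)[O:2]1>>C[C:4](/[CH:7]=[CH:9]/c1ccncc1)=[O:2]`

`CC(C)(C)[C@@H:9]1[CH:7]=[C:4](C)[O:2]1>>CC(C)(C)/[CH:9]=[CH:7]/[C:4](C)=[O:2]`

Read from left to right, both reactions drawn here are of one class: each is a four-electron ring opening of a 2H-oxete.

One group is the single change between the two structures: the 4-pyridyl member carries a 4-pyridyl ring on C9, and the tert-butyl member carries a tert-butyl group on that same atom. Each reactant is a ring of four atoms, one oxygen and three carbons, with one carbon-carbon double bond. In that ring, O2 is bonded to C4 and C9, C4 is double-bonded to C7, and C7 is joined to C9. C4 bears a methyl group, C7 a hydrogen, and C9 a hydrogen and the varied group. In both members O2-C9 breaks and the ring opens. As drawn, O2-C4 rises to a double bond, C7-C9 rises to a double bond, and C4-C7 drops to a single bond. No new connection forms between atoms that were unbonded in the ring. The varied group sits directly on C9, an end of the breaking O2-C9 bond and also an end of C7-C9. Each product is an open-chain ketone: C4 is the carbonyl carbon, with O2 as its oxygen and the methyl group still attached, and a trans carbon-carbon double bond between C7 and C9 links it to the 4-pyridyl ring in the one member and to the tert-butyl group in the other.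

The two barriers have the same kind of zero: the reactant at its lowest located minimum; the geometries come from the gas phase for both media; at 1.0 kcal/mol or less a gap counts as too close to call; every barrier below is an electronic energy at B3LYP-D3(BJ)/def2-SVP. In the gas phase, the 4-pyridyl member has a barrier of 19.9 kcal/mol and the tert-butyl member one of 24.4 kcal/mol; between the two lies a gap of 4.5 kcal/mol, the 4-pyridyl member being the lower. For the 4-pyridyl member the barrier in a conductor-like polarizable continuum model of toluene is 19.4 kcal/mol, for the tert-butyl member it is 23.3 kcal/mol; the gap is 3.9 kcal/mol, and the lower barrier is the 4-pyridyl member's. Going from the gas phase to the conductor-like model of toluene, the barrier of the 4-pyridyl member moves by -0.5 kcal/mol, that of the tert-butyl member by -1.1 kcal/mol; the gap between the two, counted as the tert-butyl member's barrier less the 4-pyridyl member's, changes from +4.5 kcal/mol to +3.9 kcal/mol, by 0.6 kcal/mol. Across 368 counted pairs of 264 reactions in this class, 1.0 kcal/mol is the median size of a barrier's move and 0.2 kcal/mol that of a gap's; eight of ten gaps move by 0.5 kcal/mol or less; where the gap is called in the gas phase, in 296 pairs, the order holds in the conductor-like model of toluene in 289, turns in none and is too close to call in 7; the count takes in this pair too. If a further pair of this class is in question, take the gap in the gas phase as the estimate of the gap in the conductor-like model of toluene, usually to within 0.5 kcal/mol; against a gap's 0.2 kcal/mol, a barrier's own median move is 1.0 kcal/mol: twice as much or more; none of these numbers says how accurate the continuum model is. The gap of this pair moves by 0.6 kcal/mol, which lies beyond the 0.5 kcal/mol that covers eight cases of ten; and the order stands: the lower barrier is the 4-pyridyl member's in the gas phase and in the conductor-like model of toluene.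

How often such an estimate holds was counted on some computed cases of the class; for further cases it may hold less often.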